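The bonds to make and break are read from the reaction `N#CC[N:4]=[N+:5]=[N-:8].CC(=O)O[CH:6]=[C:7](C)C>>CC(=O)O[C@@H:6]1[N:8]=[N:5][N:4](CC#N)[C:7]1(C)C`: N4-C7 forms, N8-C6 forms, N4-N5 drops to a single bond and C7-C6 drops to a single bond. N5-N8 is a double bond as drawn on each side of the arrow. No atom leaves either partner, and no hydrogen moves. The azide `N#CC[N:4]=[N+:5]=[N-:8]` is a chain of three nitrogens: N4 carries the cyanomethyl group, N5 in the middle bears the formal positive charge, and N8 at the free end bears the formal negative charge. The other partner, `CC(=O)O[CH:6]=[C:7](C)C`, is an enol acetate. Its alkene carbon C6 carries one hydrogen and the acetate oxygen, and its alkene carbon C7 carries two methyl groups. The two ends of the nitrogen chain each receive a bond to carbon, and the two alkene carbons each receive a bond to nitrogen, a cycloaddition of three atoms onto two. The pairing as drawn joins N4, the substituted end, to C7, the carbon with the two methyl groups, and it joins N8, the unsubstituted end, to C6, the carbon with the oxygen. The product `CC(=O)O[C@@H:6]1[N:8]=[N:5][N:4](CC#N)[C:7]1(C)C` is a triazoline, whose five-membered ring runs from C6 through N8, N5, N4 and C7 back to C6. It carries no formal charge. In this ring C7 is bonded to N4, C6 and two methyl groups, and C6 bears four different groups: hydrogen, the acetate oxygen, N8 and C7. C6 is therefore a stereocentre, drawn with one configuration.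

Each number in a solvent rests on single points at the gas-phase geometries, in electronic energy at B3LYP-D3(BJ)/def2-SVP, and is set against the gas phase; the barrier is counted from the complex of the two partners; up to 0.5 kcal/mol counts as about the same. The calculation finds a barrier of 21.7 kcal/mol in the gas phase. At the saddle point the reacting atoms N4, N5, N8, C6 and C7 form a ring of five atoms. For acetonitrile, the conductor-like model lowers the barrier by 0.6 kcal/mol; SMD lowers it by 1.0 kcal/mol. The cyanomethyl group stays on N4 throughout the step. For toluene, the conductor-like model lowers the barrier by 0.2 kcal/mol; SMD lowers it by 0.6 kcal/mol: the first counts as about the same as in the gas phase. The acetate group stays on C6, and C7 keeps its two methyl groups. Acetonitrile and toluene leave the barrier about where the other does, 0.4 kcal/mol apart, both in the conductor-like model. The charges are IAO charges. The labelled atoms are the three azide nitrogens N4, N5 and N8 and the two alkene carbons C6 and C7; at them N4-C7 forms, N8-C6 forms, N4-N5 drops to a single bond and C7-C6 drops to a single bond. The labelled atoms bear 0.12 e less charge, whatever its sign, at the transition state than at the reactant end of the path. In every 100 steps computed alike whose labelled atoms bear over 0.10 e less charge, signs aside, at the transition state, acetonitrile in the conductor-like model lowers the barrier in 31, raises it in 32 and leaves it about the same in 37: this step belongs to the 31 with the lower barrier; in SMD acetonitrile lowers this step's barrier.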